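`Br[C:4]#[N+:7][O-:1].C/[CH:9]=[N:2]/c1ccc(Cl)cc1`

Bromine sits on C4 of `Br[C:4]#[N+:7][O-:1]`, with N7 next to it bearing a formal positive charge and O1, bonded to N7, a formal negative charge. In `C/[CH:9]=[N:2]/c1ccc(Cl)cc1`, C9 carries a methyl group and one hydrogen, and N2 carries a phenyl ring with a chlorine para to the nitrogen. The step as drawn is `Br[C:4]#[N+:7][O-:1].C/[CH:9]=[N:2]/c1ccc(Cl)cc1>>C[C@H:9]1[O:1][N:7]=[C:4](Br)[N:2]1c1ccc(Cl)cc1`. The step drawn here, read from left to right, is a 1,3-dipolar cycloaddition of a nitrile oxide to an imine. The nitrile oxide contributes its chain of three atoms, C4, N7 and O1, and the imine contributes the double bond between C9 and N2. Two bonds form: C4-N2 joins the carbon end of the chain to the imine nitrogen, and O1-C9 joins the oxygen end to the imine carbon. The triple bond C4-N7 drops to a double bond, and N2-C9 drops to a single bond. The product `C[C@H:9]1[O:1][N:7]=[C:4](Br)[N:2]1c1ccc(Cl)cc1` carries no formal charges and contains a five-membered ring of O1, N7, C4, N2 and C9. N2, with two neighbours in the imine, has three in the product: C4, C9 and the aryl carbon. C9 is a stereocentre there, drawn as a single enantiomer. All barriers rest on electronic energies from B3LYP-D3(BJ)/def2-SVP; the structures are the gas-phase ones throughout, and a solvent model is laid on them in single-point calculations; a barrier is counted from the separated molecules. This step's barrier is 3.1 kcal/mol in the gas phase and 4.4 kcal/mol in a conductor-like polarizable continuum model of toluene, and the shift is +1.3 kcal/mol. With 73 steps of this class counted, the median of the shifts is +1.1 kcal/mol, and +0.4 kcal/mol to +1.7 kcal/mol is the span of eight in ten; this step belongs to those counted and lies within that span. With a further step of the class in view, the barrier in the gas phase plus 1.1 kcal/mol serves as the estimate of the one in the conductor-like model of toluene, plus or minus 0.7 kcal/mol, the farthest that the span runs from its median; the margin tells how well the one medium's barrier can stand in for the other's, nothing on the continuum model's accuracy; with 0.7 kcal/mol of margin on 1.1 kcal/mol, eight cases of ten share the sign of the shift, while its size runs from +0.4 kcal/mol to +1.7 kcal/mol. On the present step 3.1 kcal/mol plus 1.1 kcal/mol comes out at 4.2 kcal/mol; the barrier computed in the conductor-like model of toluene is 4.4 kcal/mol, and that leaves 0.2 kcal/mol, inside the margin; had nothing been added, 1.3 kcal/mol would lie between the two.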